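Take the step as drawn, `c1ccc([CH:7]=[N+:6]=[N-:5])cc1.C[C:4]1=[CH:3]C1>>C[C@:4]12C[C@H:3]1[N:5]=[N:6][C@H:7]2c1ccccc1`, and look at what sits on the reacting atoms. What does C7 carry? It carries a phenyl group and one hydrogen, and it is double-bonded to N6, which bears the positive formal charge, with the negative one on the terminal N5.

The step drawn here, read from left to right, is a 1,3-dipolar cycloaddition of a diazo compound to an alkene.

Now the other molecule. `C[C:4]1=[CH:3]C1` is a cyclopropene: C4 and C3 are the double-bonded ring carbons, and a methylene carbon completes the three-membered ring. C4 carries a methyl group, and C3 carries one hydrogen.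

Which bonds are new on the product side? C7-C4 forms, and N5-C3 forms. And what is gone? C7-N6 drops to a single bond, and C4-C3 drops to a single bond.

What do you get? The product `C[C@:4]12C[C@H:3]1[N:5]=[N:6][C@H:7]2c1ccccc1` is a bicycle with no formal charges: a five-membered ring of C3, C4, C7, N6 and N5 shares the C4-C3 edge with the three-membered ring. C4 now has four carbon neighbours: the methyl carbon, the methylene carbon, C3 and C7. The drawing fixes the configuration at C3, C4 and C7.

The energies are electronic, in the gas phase; only the level of the energy changes: the geometries are those of B3LYP-D3(BJ)/def2-SVP; a reaction energy is the difference between the separate, relaxed molecules of the two sides. This step's reaction energy is -52.1 kcal/mol at B3LYP-D3(BJ)/def2-SVP and -59.3 kcal/mol at ωB97M-V/def2-TZVP: the reaction energy shifts by -7.2 kcal/mol. For this class (719 counted steps), shifts run from -7.4 kcal/mol to -4.4 kcal/mol in eight cases of ten, with a median of -5.9 kcal/mol; among those counted, this step lies inside that span. Given a further step of the class, take 5.9 kcal/mol off its reaction energy at B3LYP-D3(BJ)/def2-SVP to estimate the one at ωB97M-V/def2-TZVP, allowing 1.5 kcal/mol, that span's farthest reach from its median; the margin tells how well the one level can stand in for the other in this class, not how accurate either is. Worked on this step, -52.1 kcal/mol less 5.9 kcal/mol makes -58.0 kcal/mol, against -59.3 kcal/mol at ωB97M-V/def2-TZVP, 1.3 kcal/mol away, inside the margin.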